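Which bonds change in `CC(=O)c1cc[c:8]([O:4]/[C:9](C)=[N:1]/C)cc1>>CC(=O)c1cc[c:8]([N:1](C)[C:9](C)=[O:4])cc1`, and what does the computed barrier of this step say about a further step of its class?

As drawn, from left to right, this step is a Chapman rearrangement.

C8-N1 has to be made and C8-O4 has to be broken. The reactant is an imidate: O4 links the ring carbon C8 to C9, and C9 carries a methyl group and a double bond to N1, which bears a methyl group of its own. The benzene ring has two substituents, with C8 para to the ring carbon that bears the acetyl group. Each ring neighbour of C8 bears a hydrogen. The product is an amide, in which N1 is bonded to three carbons: the ring carbon C8, C9 and the carbon of its methyl group. O4 is bonded to C9 alone, as a carbonyl oxygen. O4-C9 rises to a double bond, and C9-N1 drops to a single bond.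

One level serves throughout, B3LYP-D3(BJ)/def2-SVP, and the energies are electronic; every barrier is taken from the reactant at its lowest located minimum; the geometries are those optimised in the gas phase, and a solvent model enters by single-point energies on them. For this step a barrier of 37.1 kcal/mol in the gas phase stands beside one of 34.8 kcal/mol in a conductor-like polarizable continuum model of toluene: a change of -2.3 kcal/mol. In the class as counted, 151 steps, a median shift of -1.1 kcal/mol is found, and a span of -1.9 kcal/mol to -0.6 kcal/mol for eight of ten; this step is one of the counted; it lies below that span. As for a further step of this class, the class's rule gives that step's barrier in the conductor-like model of toluene as the one in the gas phase less 1.1 kcal/mol; the margin on that is 0.8 kcal/mol (so far does the span reach from its median); the margin takes up the spread of the shift: how near a continuum model comes to a real solvent is another matter; the margin of this class is larger than half of its median shift (0.8 kcal/mol against 1.1 kcal/mol): in eight of ten counted steps the barrier shifts the same way, by -1.9 kcal/mol at one end and -0.6 kcal/mol at the other. Carried out on this step, the rule gives 37.1 kcal/mol less 1.1 kcal/mol, that is 36.0 kcal/mol, and the calculation in the conductor-like model of toluene has 34.8 kcal/mol; the gap, 1.2 kcal/mol, lies outside the margin; the barrier in the gas phase, left as it is, lies 2.3 kcal/mol from the value computed in the conductor-like model of toluene.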